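The trimethylsilyl member: `C[Si](C)(C)[C@H:9]1[CH:2]=[C:5](C(F)(F)F)[O:6]1>>C[Si](C)(C)/[CH:9]=[CH:2]/[C:5](C(F)(F)F)=[O:6]`

The cyclopropyl member: `FC(F)(F)[C:5]1=[CH:2][C@@H:9](C2CC2)[O:6]1>>FC(F)(F)[C:5](/[CH:2]=[CH:9]/C1CC1)=[O:6]`

Taken from left to right as drawn, the one reaction is a four-electron ring opening of a 2H-oxete and so is the other.

The single change between the two structures is the group on C9: a trimethylsilyl group in the trimethylsilyl member, a cyclopropyl group in the cyclopropyl member. The first of these is attached through silicon, the second through a carbon of a three-membered ring. On the left-hand side of each reaction stands a four-membered ring of three carbons and one oxygen, with a trifluoromethyl group on one carbon of its double bond. In the ring, O6 is joined to C5 and C9, and C2 links C5 to C9. On the right-hand side the ring is open, and each product is a chain with a ketone at C5. The same bonds change in both reactions. The O6-C9 bond breaks. C5-C2 drops to a single bond. C2-C9 rises to a double bond, and O6-C5 rises to a double bond. The varied group therefore sits directly on an atom whose bonds change, on both sides: on the left on the ring carbon that holds O6, on the right on the end of the C2-C9 double bond that is remote from the ketone.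

Both reaction energies are defined alike: the difference between the reactant and the product, each at its lowest located minimum, with the left-hand side subtracted; lower means more negative or less positive, and a lower member is named only where the two differ by more than 1.0 kcal/mol; the same structures, those optimised at B3LYP-D3(BJ)/def2-SVP, are used at both levels; the reaction energies compared are electronic ones, for the gas phase.

At M06-2X/def2-TZVP, -24.7 kcal/mol is computed as the reaction energy of the trimethylsilyl member, -26.8 kcal/mol as that of the cyclopropyl member: the cyclopropyl member is lower in reaction energy by 2.1 kcal/mol.

For the reaction energy at ωB97M-V/def2-TZVP the calculation returns -25.1 kcal/mol for the trimethylsilyl member and -26.4 kcal/mol for the cyclopropyl member; the cyclopropyl member's reaction energy is the lower of the two, by 1.3 kcal/mol.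

Run the cyclopropyl member's reaction forwards and the trimethylsilyl member's backwards, on paper: the energy of that exchange is the cyclopropyl member's reaction energy less the trimethylsilyl member's.

Between M06-2X/def2-TZVP and ωB97M-V/def2-TZVP the shifts in reaction energy are -0.4 kcal/mol for the trimethylsilyl member, +0.4 kcal/mol for the cyclopropyl member; with its sign, the difference is -2.1 kcal/mol before and -1.3 kcal/mol after the change, 0.8 kcal/mol apart.

Within the class (368 counted pairs from 264 reactions), one reaction energy shifts by 0.3 kcal/mol and a pair's difference by 0.4 kcal/mol (median sizes); in eight pairs out of ten the difference changes by 0.8 kcal/mol at most; of 296 pairs with a lower member at M06-2X/def2-TZVP, that member is still the lower at ωB97M-V/def2-TZVP in 280, the other one in none, and the call is too close in 16; this pair is part of that count.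

If a further pair from the class is to be judged, take the difference as it stands at M06-2X/def2-TZVP and use that value at ωB97M-V/def2-TZVP: eight pairs out of ten stay within 0.8 kcal/mol; the lower member stays the lower in 280 of 296 pairs that can be ranked; for a single reaction energy the median shift, 0.3 kcal/mol, is not above the 0.4 kcal/mol by which a difference changes; the 0.8 kcal/mol reflects how the differences scatter, not how accurate either level is.

In this pair the difference changes by 0.8 kcal/mol, within the rule's 0.8 kcal/mol; the cyclopropyl member stays the lower member, at M06-2X/def2-TZVP and at ωB97M-V/def2-TZVP.

How often such an estimate holds was counted on some computed cases of the class; for further cases it may hold less often.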